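The reactant `COC(C[CH2:5][C:6](=O)[N:8]=[N+:2]=[N-:1])OC` bears an acyl azide group at one end of a chain of four carbon atoms and a dimethyl acetal at the other. At the acyl end, C6 is a carbonyl carbon: it holds a doubly bonded oxygen atom, the methylene carbon C5 and the azide nitrogen N8. N8 is joined to C6 and to N2, and N2 to the terminal nitrogen N1; as drawn, N2 carries a formal positive charge and N1 a formal negative charge. C5 bears two hydrogen atoms, and its other carbon neighbour is a second methylene group. That second methylene group stands on the acetal carbon, which holds two methoxy groups and one hydrogen atom. The acetal carbon thus lies two bonds away from C5 and three from C6. The step as drawn is `COC(C[CH2:5][C:6](=O)[N:8]=[N+:2]=[N-:1])OC>>COC(C[CH2:5][N:8]=[C:6]=O)OC.[N:2]#[N:1]`. The step drawn here, read from left to right, is a Curtius rearrangement.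

The products are the isocyanate `COC(C[CH2:5][N:8]=[C:6]=O)OC` and dinitrogen `[N:2]#[N:1]`. Between the two sides, C5-N8 forms, C5-C6 breaks and N8-N2 breaks: one new bond and two lost. C5 thus exchanges C6 for N8 as its neighbour, and it takes the chain with the acetal along. In the reactant C5 and C6 are direct neighbours; in the isocyanate N8 stands between them. N8 keeps C6 as a partner, and C6-N8 rises to a double bond. The carbon-oxygen double bond at C6 is drawn the same on both sides, and C6 ends with two neighbours, N8 and the oxygen atom. N2 and N1 leave as one molecule, in which N2-N1 rises to a triple bond. The formal charges on N2 and N1 are gone on the product side, and both products are drawn neutral. The two methoxy groups, the acetal carbon and the second methylene group are drawn alike on both sides. The atoms that change their neighbours are C5, C6, N8 and N2, and the three bonds that mark progress along the path are C5-N8, C5-C6 and N8-N2.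

How far a bond has come means the share that it has made of its change in Wiberg bond order between the path's two ends; energies are electronic, at B3LYP-D3(BJ)/def2-SVP, in the gas phase, counted from the minimum at the reactant end of the path. This step's barrier is 35.8 kcal/mol and its reaction energy -45.3 kcal/mol. The saddle point has C5-N8 at 2.18 Å (bond order 0.17), C5-C6 at 1.59 Å (bond order 0.78) and N8-N2 at 1.82 Å (bond order 0.46). There the three forming and breaking bonds have come 35% of their way on the mean; in its class, 165 steps computed alike, the median is 35% and eight of ten lie between 33% and 36%: this step lies at that median. Cut in two at their median reaction energy, -47.7 kcal/mol, these steps part so: the more downhill half has its saddle points at a median of 35%, the other half at 35%: in this class the two halves do not part clearly; this step is of the less downhill half. Over 87 classes computed alike the classes' saddle points lie at a median of 27% in the most downhill third of the classes, by their median reaction energies (-107.9 kcal/mol to -31.5 kcal/mol), of 39% in the middle third and of 51% in the third at the uphill end (-9.5 kcal/mol to +39.7 kcal/mol); this step's class, at -47.7 kcal/mol, stands in the first third; for related steps textbooks know this direction, the more downhill the earlier the saddle point, as the Hammond postulate. With the geometries unchanged, a better level, ωB97M-V/def2-TZVP, gives this step a barrier of 27.5 kcal/mol and a reaction energy of -53.0 kcal/mol. At ωB97M-V/def2-TZVP the median reaction energy for this step's class would be about -56 kcal/mol in place of -47.7 kcal/mol.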